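`[CH2:5]=[O+:6][O-:1].CC(=O)c1ccc([CH:4]=[CH2:7])cc1`

Which bonds does this step make, which does it lose, and what stands at the reacting atoms? A benzene ring with an acetyl group in the para position sits on C4, and hydrogens alone sit on C5 and C7, in the reaction as drawn, `[CH2:5]=[O+:6][O-:1].CC(=O)c1ccc([CH:4]=[CH2:7])cc1>>CC(=O)c1ccc([C@@H:4]2[O:1][O:6][CH2:5][CH2:7]2)cc1`. The step drawn here, read from left to right, is a 1,3-dipolar cycloaddition of a carbonyl oxide to an alkene. The carbonyl oxide `[CH2:5]=[O+:6][O-:1]` is a chain of three atoms: C5, a methylene end, is double-bonded to O6, which bears the formal positive charge, and O6 is joined to O1, which bears the formal negative charge. The alkene `[CH2:7]=[CH:4]c1ccc(C(C)=O)cc1` carries its vinyl group on the ring opposite the acetyl group; C4 is the vinyl carbon attached to the ring, and C7 is the terminal methylene. The product `CC(=O)c1ccc([C@H:4]2[CH2:7][CH2:5][O:6][O:1]2)cc1` is a cyclic peroxide with no formal charges, its five-membered ring made of three carbons and two adjacent oxygens. Two bonds form: C5-C7 joins the carbon of the carbonyl oxide to the terminal alkene carbon, and O1-C4 joins the terminal oxygen to the ring-bearing carbon. C5-O6 drops to a single bond, and C7-C4 drops to a single bond. C4 is a stereocentre in the product, bearing the aromatic ring, one hydrogen, O1 and C7, and it is drawn as one configuration. The energies are electronic, in the gas phase; the geometries come from B3LYP-D3(BJ)/def2-SVP and stay the same at both levels; a reaction energy is the difference between the separate, relaxed molecules of the two sides. This step's reaction energy is -61.3 kcal/mol at B3LYP/def2-SVP and -65.9 kcal/mol at B3LYP-D3(BJ)/def2-SVP: a shift of -4.6 kcal/mol. Over 241 counted steps of this class, shifts run from -6.5 kcal/mol to -4.5 kcal/mol in eight cases of ten, with a median of -5.2 kcal/mol; among those counted, this step lies inside that span. Given a further step of the class, take 5.2 kcal/mol off the value at B3LYP/def2-SVP, and the result estimates its reaction energy at B3LYP-D3(BJ)/def2-SVP, allowing 1.3 kcal/mol, that span's farthest reach from its median; such a margin covers the move from one level to the other and says nothing of the error left at the second. For this step the rule yields -61.3 kcal/mol less 5.2 kcal/mol, that is -66.5 kcal/mol, where B3LYP-D3(BJ)/def2-SVP gives -65.9 kcal/mol, a gap of 0.6 kcal/mol, inside the margin.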